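`C=C([C:8](O)=[O:5])[C:4](C)([CH:3]=C)[NH2:9]`

The bonds of this step change in a ring of six atoms at the saddle point, made up of C3, C4, N9, H9, O5 and C8 of `C=C([C:8](O)=[O:5])[C:4](C)([CH:3]=C)[NH2:9]>>[H]/[N:9]=[C:4](\C)C(=C)[C:8](O)([OH:5])[CH:3]=C`.

The steps classed with this one are steps that start from one molecule, taken from a public data set and computed anew; they share one pattern of bonds with it: a carbon-carbon bond forms, a hydrogen-oxygen bond forms, a carbon-carbon bond breaks, a hydrogen-nitrogen bond breaks, a carbon-nitrogen single bond becomes a double bond and a carbon-oxygen double bond becomes a single bond.

In the steps of one class the same bonds change and the same ones share an atom; the members have at most 10 non-hydrogen atoms.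

The reactant is an open-chain carboxylic acid that also bears a primary amino group. An unlabelled alkene carbon, which carries a terminal methylene, links the carboxyl carbon C8 to C4. C4 carries four groups: that alkene carbon, a methyl group, the amino nitrogen N9 and a vinyl group, whose inner carbon is C3. C8 carries the carbonyl oxygen O5 and a hydroxyl group. N9 bears two hydrogens, and H9 is the one that takes part in the step. C3 bears one hydrogen and is double-bonded to a terminal methylene. In the reactant, C3 and C8 share no bond: C4 and the alkene carbon stand between them.

Two bonds break in this step. C4-C3 breaks, and C4 has then lost the vinyl group. N9-H9 breaks, and the nitrogen has then lost one of its hydrogens. Two bonds form. C8-C3 forms and attaches the vinyl group to the carboxyl carbon. O5-H9 forms and makes the former carbonyl oxygen a hydroxyl oxygen. In the same step, C4-N9 rises to a double bond and C8-O5 drops to a single bond.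

New in the product are an imine at C4, whose nitrogen N9 bears one hydrogen, and a carbon C8 that bears two hydroxyl groups, the vinyl group and the alkene carbon.

The two barriers told here count from the minimum at the reactant end of the path; in this class one molecule passes through the saddle point; all at B3LYP-D3(BJ)/def2-SVP, geometries and harmonic frequencies too, as an ideal gas at 298.15 K and 1 atm. Zero-point energy, thermal enthalpy and entropy all change on the way up; the first two changes, and minus the temperature times the third, make the electronic barrier a free energy of activation. The electronic barrier of this step, 62.3 kcal/mol, becomes 58.9 kcal/mol in free energy: the correction amounts to -3.4 kcal/mol. -2.5 kcal/mol is the median correction over 53 of the class's steps, and -3.8 kcal/mol to -1.2 kcal/mol holds four in five of them; the step told here lies inside that range. With 2.5 kcal/mol taken off, the electronic barrier met the barrier in free energy within 1.3 kcal/mol in at least four of five counted steps; the same serves for a further step of the class. Here: 59.8 kcal/mol with the median correction, 58.9 kcal/mol by the calculation: 0.9 kcal/mol apart, inside the margin.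

How often such an estimate holds was counted on some computed cases of the class; for further cases it may hold less often.

On the same geometries the more reliable ωB97M-V/def2-TZVP gives this step an electronic barrier of 70.4 kcal/mol.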